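`CC[C:8]#[N+:3][N-:1]C.C[C:5](CC(F)F)=[O:6]`

The ring of atoms in which the bonds change has five members: C8, N3, N1, C5 and O6. The step as drawn is `CC[C:8]#[N+:3][N-:1]C.C[C:5](CC(F)F)=[O:6]>>CC[C:8]1=[N:3][N:1](C)[C@@:5](C)(CC(F)F)[O:6]1`. As drawn, from left to right, this step is a 1,3-dipolar cycloaddition of a nitrile imine to a carbonyl group.

In the nitrile imine, `CC[C:8]#[N+:3][N-:1]C`, C8 carries an ethyl group and N1 carries a methyl group. N3 stands between these two atoms with a formal positive charge, and N1 bears a formal negative charge. In the carbonyl partner, `C[C:5](=[O:6])CC(F)F`, C5 carries a methyl group and a difluoroethyl group, and O6 is its carbonyl oxygen.

Two bonds form, C8-O6 and N1-C5, and the ring closes through them. O6-C5, drawn double in the carbonyl partner, drops to a single bond. C8-N3 is drawn triple in the nitrile imine and double in the product, `CC[C:8]1=[N:3][N:1](C)[C@@:5](C)(CC(F)F)[O:6]1`. The formal charges on N3 and N1 are gone from that drawing. C5 there carries four different groups: O6, N1, the methyl group and the difluoroethyl group. The product is drawn with one configuration at this centre.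

Two conventions apply to what comes next. Unless the sentence names something else, read every energy as electronic energy at B3LYP-D3(BJ)/def2-SVP in the gas phase and every barrier as measured from the complex of the two partners. For the changing bonds, charges are IAO charges and bond orders are Wiberg bond orders in the IAO basis.

The distances to watch are C8-O6, between the carbon with the ethyl group and the carbonyl oxygen, and N1-C5, between the methylated nitrogen and the carbonyl carbon. In the calculation, once 2% of the stretch of the path in which the bonds change lies behind, the electronic energy at B3LYP-D3(BJ)/def2-SVP in the gas phase has come to 4.1 kcal/mol above the complex of the two partners; C8-O6 measures 2.67 Å (bond order 0.03), N1-C5 measures 2.54 Å (0.08).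

Where does the transition state lie? 48% of the stretch of the path in which the bonds change lies before the transition state.

How far have the bond changes come at that saddle point? Judged by how far the bond changes have come at the transition state, 28% on average (under 40% early, over 60% late), the transition state is early; the per cent of the stretch says where it lies on the way, which is another measure.

How high does the transition state stand? The calculation gives a 9.1 kcal/mol barrier at B3LYP-D3(BJ)/def2-SVP in the gas phase, in electronic energy, above the complex of the two partners. Beside it stands a 9.6 kcal/mol barrier at ωB97M-V/def2-TZVP//B3LYP-D3(BJ)/def2-SVP in the gas phase, in electronic energy, above the complex of the two partners. The path runs in one stage.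

What do C8-O6 and N1-C5 look like at a point beyond the transition state? Once 75% of the stretch of the path in which the bonds change lies behind, the electronic energy at B3LYP-D3(BJ)/def2-SVP in the gas phase has come to 2.7 kcal/mol below the complex of the two partners; C8-O6 measures 1.79 Å (bond order 0.62), N1-C5 measures 1.81 Å (0.69). The path goes on beyond the point at 75% of that stretch: the energy there is still 37.4 kcal/mol above the minimum at the product end of the path. For the step as drawn, the calculation arrives at a reaction energy of -40.1 kcal/mol at B3LYP-D3(BJ)/def2-SVP in the gas phase, in electronic energy, between the minima at the two ends of the path.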